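The two reactants, `[H]/[N:9]=[CH:7]/[CH:3](C)[CH2:4][CH:5](C)N` and `[H]/[N:9]=[CH:7]/[CH:3](C)[CH2:4][CH2:5]N`, share one skeleton. An imine nitrogen N9 is doubly bonded to C7, C7 is bonded to C3, C3 bears a methyl group and is bonded to the methylene carbon C4, and C4 is bonded to C5, which carries an amino group and the hydrogen H5. The one position that varies is on C5: a methyl group in the methyl member, a hydrogen in the hydrogen member. C5 is itself a reacting atom. Written out for the methyl member, the step is `[H]/[N:9]=[CH:7]/[CH:3](C)[CH2:4][CH:5](C)N>>C/[CH:3]=[CH:7]\[NH2:9].C[C:5](N)=[CH2:4]`. Between reactant and products N9-H5 forms, C5-H5 breaks and C4-C3 breaks. In the same comparison C5-C4 rises to a double bond, C7-C3 rises to a double bond, and N9-C7 drops to a single bond. The six atoms N9, C7, C3, C4, C5 and H5 make up a ring at the transition state. Both members give the enamine `C/C=C\N`, and the second fragment is `C=C(C)N` or `C=CN`.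

From the structures one would expect the methyl group to help. The forecaster reasoned that a methyl group on a carbon developing double-bond character should stabilise the growing alkene. It reasoned that a hydrogen on a tertiary carbon should be removed with less effort than one on a secondary carbon. The forecaster thought that any partial positive or radical-like character on C5 would be borne better by the more substituted carbon. The forecaster expected the advantage to be limited, since it pictured little charge separation in a cyclic array.

The question now needs energies, with this convention: unless something else is named, an energy here is an electronic energy at B3LYP-D3/TZVP in the gas phase, and a barrier is counted from the reactant as the data set optimised it on its own. The energies are the RGD1 data set's own, at B3LYP-D3/TZVP; the set assigned each saddle point to its reaction with a trained classifier and reports no path followed from any of them at a DFT level; bond orders and charges are ours, at B3LYP-D3(BJ)/def2-SVP on the data set's geometries. On which member has the advantage: the blind forecast that the methyl member would have the lower barrier does not hold: the barrier in electronic energy at B3LYP-D3/TZVP in the gas phase (above the reactant as the data set optimised it on its own) for the hydrogen member, 53.1 kcal/mol, is lower than that for the methyl member, 54.6 kcal/mol. The calculation gives the difference directly: the barrier in electronic energy at B3LYP-D3/TZVP in the gas phase (above the reactant as the data set optimised it on its own) of the methyl member lies 1.5 kcal/mol above that of the hydrogen member. On the size of the gap: the blind forecast of 1.5 kcal/mol for the gap by which the methyl member would lie below the other, both barriers taken in electronic energy at B3LYP-D3/TZVP in the gas phase (above the reactant as the data set optimised it on its own), came out 3.0 kcal/mol too large.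

Each transition state can then be examined bond by bond; by bond order is meant the Wiberg bond order in the IAO basis, at B3LYP-D3(BJ)/def2-SVP on the data set's geometries. The varied group stands on C5. The bond to ask about next is the one from C5 to H5: the share of its change in bond order that H5-C5 has made at the transition state of the hydrogen member, 63%, and the share of its change in bond order that C5-H5 has made at the transition state of the methyl member, 63%, are about the same. The same hydrogen is received by N9: the share of its change in bond order that N9-H5 has made at the transition state of the hydrogen member, 61%, and that at the transition state of the methyl member, 60%, are about the same. The carbon-carbon bond that separates the two fragments comes next: the share of its change in bond order that C3-C4 has made at the transition state of the hydrogen member, 49%, and the share of its change in bond order that C4-C3 has made at the transition state of the methyl member, 49%, are about the same. For the three bonds as a group, the mean share of their change in bond order that the three forming and breaking bonds have made at the transition state of the hydrogen member, 58%, and that at the transition state of the methyl member, 57%, are about the same. On how evenly the bonds change, the synchronicity at the transition state of the hydrogen member, 0.92, and that at the transition state of the methyl member, 0.93, are about the same. On its position, the transition state is central in both members. There remains the energy of the whole step: the reaction energy in electronic energy at B3LYP-D3/TZVP in the gas phase (between the molecules of the two sides, each as the data set optimised it on its own) for the hydrogen member, 16.4 kcal/mol, and that for the methyl member, 15.7 kcal/mol, are about the same.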